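`C1COC([C:1]#[N+:6][S-:4])O1.N#CC[N:5]=[CH2:8]`

Notes on one saddle point at several levels. Start with the drawing. C1 carries a dioxolane ring, attached through the ring carbon that is bonded to both oxygens. C1 is triply bonded to N6, which has the formal plus charge, and S4 on N6 has the formal minus charge. In the other molecule, N5 bears a cyanomethyl group and is double-bonded to C8, a bare methylene end. The reaction as drawn: `C1COC([C:1]#[N+:6][S-:4])O1.N#CC[N:5]=[CH2:8]>>N#CC[N:5]1[C:1](C2OCCO2)=[N:6][S:4][CH2:8]1`.

The step drawn here, read from left to right, is a 1,3-dipolar cycloaddition of a nitrile sulfide to an imine.

Reading across the arrow, C1-N5 forms and S4-C8 forms. N5-C8 drops to a single bond, and C1-N6 is drawn triple on the left and double on the right. The dioxolane ring stays on C1 and the cyanomethyl group stays on N5.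

The saddle point and the minima on both sides were optimised at B3LYP-D3(BJ)/def2-SVP; every other level here is a single point on those structures. Open questions: how high is the barrier, what is the reaction energy, and how far apart do the levels put these numbers?

Here the level is B3LYP-D3(BJ)/def2-SVP in the gas phase, energies are told in electronic energy and a barrier is measured from the complex of the two partners, save where something else is named. The calculation gives the step a barrier of 5.3 kcal/mol at B3LYP-D3(BJ)/def2-SVP in the gas phase, in electronic energy, above the complex of the two partners. For the whole path it finds a reaction energy of -36.5 kcal/mol at B3LYP-D3(BJ)/def2-SVP in the gas phase, in electronic energy, between the minima at the two ends of the path.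

The first single point keeps the geometry's functional and swaps the basis set. Here the computed result is a barrier of 5.4 kcal/mol at B3LYP-D3(BJ)/6-31G(d)//B3LYP-D3(BJ)/def2-SVP in the gas phase, in electronic energy, above the complex of the two partners. The same single point yields a reaction energy of -35.7 kcal/mol at B3LYP-D3(BJ)/6-31G(d)//B3LYP-D3(BJ)/def2-SVP in the gas phase, in electronic energy, between the minima at the two ends of the path. Set against B3LYP-D3(BJ)/def2-SVP, B3LYP-D3(BJ)/6-31G(d)//B3LYP-D3(BJ)/def2-SVP moves the barrier, counted from the complex of the two partners, by 0.1 kcal/mol: the two values count as about the same; both barriers are in electronic energy in the gas phase.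

The next two levels share one functional and differ in basis set. The first of this pair yields a barrier of 8.4 kcal/mol at M06-2X/6-311+G(d,p)//B3LYP-D3(BJ)/def2-SVP in the gas phase, in electronic energy, above the complex of the two partners. For the path it comes to a reaction energy of -39.4 kcal/mol at M06-2X/6-311+G(d,p)//B3LYP-D3(BJ)/def2-SVP in the gas phase, in electronic energy, between the minima at the two ends of the path. Set against B3LYP-D3(BJ)/def2-SVP, M06-2X/6-311+G(d,p)//B3LYP-D3(BJ)/def2-SVP raises the barrier, counted from the complex of the two partners, by 3.1 kcal/mol; both barriers are in electronic energy in the gas phase.

Now the other basis set of the pair. The computed step has a barrier of 9.3 kcal/mol at M06-2X/def2-TZVP//B3LYP-D3(BJ)/def2-SVP in the gas phase, in electronic energy, above the complex of the two partners. Across the path there is a reaction energy of -39.3 kcal/mol at M06-2X/def2-TZVP//B3LYP-D3(BJ)/def2-SVP in the gas phase, in electronic energy, between the minima at the two ends of the path. Set against B3LYP-D3(BJ)/def2-SVP, M06-2X/def2-TZVP//B3LYP-D3(BJ)/def2-SVP raises the barrier, counted from the complex of the two partners, by 4.0 kcal/mol; both barriers are in electronic energy in the gas phase.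

The last level brings a functional of its own. The saddle point now stands at a barrier of 8.6 kcal/mol at ωB97X-D/6-311+G(d,p)//B3LYP-D3(BJ)/def2-SVP in the gas phase, in electronic energy, above the complex of the two partners. The two ends of the path are separated by a reaction energy of -41.7 kcal/mol at ωB97X-D/6-311+G(d,p)//B3LYP-D3(BJ)/def2-SVP in the gas phase, in electronic energy, between the minima at the two ends of the path. Set against B3LYP-D3(BJ)/def2-SVP, ωB97X-D/6-311+G(d,p)//B3LYP-D3(BJ)/def2-SVP raises the barrier, counted from the complex of the two partners, by 3.3 kcal/mol; both barriers are in electronic energy in the gas phase.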